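`[H]/N=[C:7]1/CC[C:2](O)([C:9]#N)[O:1]1`

A hydroxyl group and a cyano group sit on C2, and an imino group sits on C7, in the step `[H]/N=[C:7]1/CC[C:2](O)([C:9]#N)[O:1]1>>[H]/N=[C:7](/CC[C:2](O)=[O:1])[C:9]#N`. This step is classed by the bonds that change in it: a carbon-carbon bond forms, a carbon-carbon bond breaks, a carbon-oxygen bond breaks and a carbon-oxygen single bond becomes a double bond; the other members are steps that start from one molecule, taken from two public data sets and computed anew, that share this pattern. For the class it counts which bonds change and which of them share an atom, nothing else in the molecule; no member has more than 10 non-hydrogen atoms. The reactant is a five-membered ring of four carbon atoms and one oxygen atom. O1 joins C2 to C7 directly, and two methylene groups make the other link between them. C2 carries four single bonds: to O1, to the hydroxyl oxygen, to C9 and to a methylene carbon. C7 is bonded to O1 and to a methylene carbon, and it holds a double bond to the imino nitrogen. C9 is the carbon of the cyano group, triple-bonded to its nitrogen. C2-C9 breaks and C7-C9 forms, and the cyano group passes from C2 to C7. C7-O1 breaks, which opens the ring, and C2-O1 rises to a double bond. At the saddle point C2, C9, C7 and O1 form a ring of four reacting atoms. The product is an open chain with a carboxylic acid group at C2 and, at C7, both the imino group and the cyano group. Barriers from the minimum at the reactant end of the path, in electronic energy, in the gas phase, on geometries optimised at B3LYP-D3(BJ)/def2-SVP. This step's barrier is 60.9 kcal/mol at B3LYP-D3(BJ)/def2-SVP and 60.3 kcal/mol at ωB97M-V/def2-TZVP: it moves by -0.6 kcal/mol. That move has a median of +3.0 kcal/mol in its class (107 steps computed alike) and runs from +0.7 kcal/mol to +5.0 kcal/mol in eight of ten: this step lies under the lower end of that span. The barrier at ωB97M-V/def2-TZVP of a next step computed alike is estimated by its barrier at B3LYP-D3(BJ)/def2-SVP with the class's median added, give or take 2.3 kcal/mol: in the class itself that held for eight of ten or more of the steps. Left as it stands, this step's 60.9 kcal/mol at B3LYP-D3(BJ)/def2-SVP lies 0.6 kcal/mol from its barrier at ωB97M-V/def2-TZVP; the sum with the median, 63.9 kcal/mol, is 3.6 kcal/mol off, outside the allowance; on this step the median added makes the miss larger, not smaller. This step is one of the 107 steps counted.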